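`CC[N+:5](=[CH2:8])[O-:1].FC(F)[C:6]1=[CH:9]CCC1`

The question is what the change of the group on C6 from difluoromethyl to nitro does to the barrier and to the transition state of this nitrone cycloaddition.

The reaction of the difluoromethyl member is drawn as `CC[N+:5](=[CH2:8])[O-:1].FC(F)[C:6]1=[CH:9]CCC1>>CC[N:5]1[CH2:8][C@:6]2(C(F)F)CCC[C@@H:9]2[O:1]1`, and that of the nitro member as `CC[N+:5](=[CH2:8])[O-:1].O=[N+]([O-])[C:6]1=[CH:9]CCC1>>CC[N:5]1[CH2:8][C@:6]2([N+](=O)[O-])CCC[C@@H:9]2[O:1]1`. Both start from the same dipole, `[CH2:8]=[N+:5]([O-:1])CC`, in which N5 carries O1 and the methylene carbon C8. The alkene partner is a cyclopentene with its double bond between C6 and C9, `FC(F)[C:6]1=[CH:9]CCC1` in one member and `O=[N+]([O-])[C:6]1=[CH:9]CCC1` in the other. The varied group sits directly on C6, a reacting atom, and C9 next to it carries a hydrogen. Two bonds form, C8-C6 and O1-C9, and C6-C9 and N5-C8 each drop to a single bond. The new ring holds N5, C8, C6, C9 and O1.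

The forecaster pictured the nitrone as an electron-rich dipole that would respond to an alkene with a lowered empty orbital. The forecaster reasoned that the nitro group would pull that orbital down sharply and would polarise the double bond to suit the attack of O1 at C9. It thought the difluoromethyl group would withdraw only through a saturated carbon and would leave the alkene a sluggish partner. It judged that the loss of conjugation in the nitro group would not offset this advantage. The forecaster expected the nitro member to have the lower barrier, and it guessed how wide the gap would be.

Unless something else is named, an energy here is an electronic energy at ωB97M-V/def2-TZVP on geometries from B3LYP-D3(BJ)/def2-SVP in the gas phase and a barrier is counted from the separated molecules. On the order of the two members, the blind forecast that the nitro member would have the lower barrier holds: the barrier in electronic energy above the separated molecules at ωB97M-V/def2-TZVP//B3LYP-D3(BJ)/def2-SVP in the gas phase for the nitro member, 7.5 kcal/mol, is lower than that for the difluoromethyl member, 14.0 kcal/mol. The blind forecast of 3.0 kcal/mol for the gap by which the nitro member would lie below the other, both barriers taken in electronic energy above the separated molecules at ωB97M-V/def2-TZVP//B3LYP-D3(BJ)/def2-SVP in the gas phase, came out 3.5 kcal/mol too small. In the calculation, the barrier in electronic energy above the separated molecules at ωB97M-V/def2-TZVP//B3LYP-D3(BJ)/def2-SVP in the gas phase of the nitro member lies 6.5 kcal/mol below that of the difluoromethyl member.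

Now the transition states, where bond orders are Wiberg bond orders in the IAO basis, at B3LYP-D3(BJ)/def2-SVP. The group stands on C6. The bond to ask about next is therefore C8-C6.

For this bond, the share of its change in bond order that C8-C6 has made at the transition state of the nitro member, 32%, is smaller than that at the transition state of the difluoromethyl member, 40%. At the other end of the dipole stands O1-C9, and here the share of its change in bond order that O1-C9 has made at the transition state of the nitro member, 50%, is larger than that at the transition state of the difluoromethyl member, 38%. Taking both forming bonds at once, the mean share of their change in bond order that the two forming bonds have made at the transition state of the difluoromethyl member, 39%, and that at the transition state of the nitro member, 41%, are about the same. Setting the two bonds of one member beside each other, C8-C6 and O1-C9 are about equally far along at the transition state of the difluoromethyl member. The evenness of the two forming bonds comes next: the synchronicity at the transition state of the nitro member, 0.79, is smaller than that at the transition state of the difluoromethyl member, 0.98. On the place of each saddle point along the path, the transition state of the difluoromethyl member is early, and the transition state of the nitro member is central.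

As for where the step ends, the reaction energy in electronic energy between the separate, relaxed molecules of the two sides at ωB97M-V/def2-TZVP//B3LYP-D3(BJ)/def2-SVP in the gas phase for the difluoromethyl member, -38.5 kcal/mol, and that for the nitro member, -38.8 kcal/mol, are about the same. The two barriers can also be read at the geometry's own level, where the barrier in electronic energy above the separated molecules at B3LYP-D3(BJ)/def2-SVP in the gas phase for the nitro member, 1.7 kcal/mol, is lower than that for the difluoromethyl member, 7.4 kcal/mol.

Does the progress of O1-C9 go along with the barrier in this pair?

In this pair the lower barrier in electronic energy above the separated molecules at ωB97M-V/def2-TZVP//B3LYP-D3(BJ)/def2-SVP in the gas phase goes with the larger share of its change in bond order that O1-C9 has made at the transition state.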